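How high is the barrier when one aromatic ring has to swing past its neighbour? Turn to the drawings, and let them guide you before any figure appears. The step, each time, is a turn about the bond between two aromatic rings, through the flat form. You will follow that same step through a family of molecules, each with its own set of atoms beside the axis. The neural network potential OrbMol v2 supplied the energies and structures.

Begin with compound P: `CCOC(=O)C1=C(C)N/C(=C/c2n[c:3]([CH3:7])[n:6](-[c:8]3[c:2](C(F)(F)F)ccc[cH:5]3)[cH:4]2)C1=O`. Here C8 of a benzene ring is bonded to N6 of an imidazole ring, and the far end of that imidazole leads through a carbon-carbon double bond to a ring holding a ketone and an ethyl ester. Around N6-C8 of compound P, C3 bears a methyl group, C4 bears a hydrogen, C2 bears a trifluoromethyl group and C5 bears a hydrogen. What meets what on the way round? Going through the plane brings C3 of compound P past C5 and C4 past C2. The angle between the two ring planes of compound P reads 0° at the top of the barrier, against about 85° in the starting form and about 85° in the final form. At the top of the barrier, where C3 of compound P meets C5, H7···H5 is down to 1.95 Å.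

Now take compound Q: `COC(=O)c1n[c:15]([CH3:16])[n:10](-[c:13]2[cH:9]ccc[c:12]2C(F)(F)F)[n:11]1`. This time C13 of a benzene ring is bonded to N10 of a triazole ring, and the far carbon of that triazole holds a methyl ester. Next to the axis of compound Q, C12 bears a trifluoromethyl group, C9 bears a hydrogen, C15 bears a methyl group and N11 is bare. Going through the plane brings C15 of compound Q past C9 and N11 past C12. The twist of one ring against the other of compound Q is about 90° in the starting form, 0° at the top of the barrier and about 90° in the final form. On the edge where C15 of compound Q faces C9, the closest contact at the top of the barrier is H16···H9 at 2.04 Å.

Last comes compound R: `O=C(Cn1n[n:24][c:18](-[c:23]2[cH:17]cnc[c:21]2[CH3:22])[c:19]1-[c:20]1ccccc1)Nc1ccc(-c2ccccc2)cn1`. Its axis joins carbon to carbon, from C23 of a pyridine ring to C18 of a triazole ring, and a nitrogen of that triazole carries an amide chain ending in a pyridine ring with a phenyl group. Of the four atoms beside the axis of compound R, C17 bears a hydrogen, C21 bears a methyl group, N24 is bare and C19 bears an aryl ring. At the top of the barrier C21 of compound R faces N24 and C17 faces C19. The twist about C23-C18 of compound R reads 4° at the top of the barrier, against about 45° in the starting form and about 45° in the final form. Where C21 of compound R passes N24, the nearest approach is H22···N24 at 2.58 Å. The group joined through C19-C20 of compound R turns as well.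

How do the barriers rank? The scale is gas-phase electronic energy, from the first minimum. Your first figure is a climb of 2.3 kcal/mol to the saddle point for compound R. One starting conformer of each molecule was followed. Next stands a 9.4 kcal/mol barrier for compound Q, and after it you reach a saddle point 15.7 kcal/mol above the start for compound P. The end minus the start of compound P comes to 0.1 kcal/mol, and the two count as level. Each molecule has one computed saddle point here, and more may exist. The end minus the start of compound Q comes to 0.0 kcal/mol, and the two count as level. From the lowest barrier to the highest the order is compound R, compound Q, compound P. The end minus the start of compound R comes to 0.1 kcal/mol, and the two count as level. Look back at the esters and the amide chain, all of them away from the axis. The molecules differ in more than the groups next to the axis. One last word concerns where the energies come from. The potential approximates ωB97M-V/def2-TZVPD.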